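`[CH:9]#[N+:7][CH2-:1].CC(C)(C)OC[C:2]#[CH:4]>>CC(C)(C)OC[C:2]1=[CH:4][CH2:1][N:7]=[CH:9]1`

`[CH:9]#[N+:7][CH2-:1].c1ccc(CC[C:2]#[CH:4])cc1>>c1ccc(CC[C:2]2=[CH:4][CH2:1][N:7]=[CH:9]2)cc1`

Read from left to right, both reactions drawn here are of one class: each is a 1,3-dipolar cycloaddition of a nitrile ylide to an alkyne.

One group is swapped between the two structures: the tert-butoxy member has a tert-butoxy group where the benzyl member has a benzyl group. The nitrile ylide is the same small molecule in both. Its C9 is a terminal carbon with one hydrogen, triply bonded to N7, and N7 carries the formal positive charge. N7 is also bonded to C1, a methylene carbon with the formal negative charge. The other molecule in each case is a terminal alkyne: C4 bears a hydrogen and is triply bonded to C2, and C2 carries a methylene. In the tert-butoxy member that methylene holds the tert-butoxy group through its oxygen; in the benzyl member it holds the benzyl group. So the changed group sits on the atom next to C2, and no reacting atom bears it directly.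

In both members C9-C2 forms and C1-C4 forms. No bond breaks as drawn. C2-C4 drops to a double bond, and the carbon-nitrogen triple bond of the ylide becomes a double bond.

Each product is a five-membered ring of one nitrogen and four carbons. C2 keeps its methylene and group, and C1 is a ring methylene between N7 and C4.

One set of geometries, from B3LYP-D3(BJ)/def2-SVP, serves both kinds of energy, and the harmonic frequencies come from there too; two barriers that lie 1.0 kcal/mol or less apart count as too close to call; the barriers are given at B3LYP-D3(BJ)/def2-SVP, in the gas phase, all of them; the two barriers have the same kind of zero: the separated molecules; the free energies are for 298.15 K, each molecule taken as an ideal gas at 1 atm; from two separated molecules a barrier in free energy also counts the free motion that is lost when the two move as one at the saddle point, which the electronic energy leaves out.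

In electronic energy the calculation gives 4.9 kcal/mol for the tert-butoxy member and 5.4 kcal/mol for the benzyl member; with 0.5 kcal/mol between the two, the barriers are too close to call.

In free energy, the tert-butoxy member has a barrier of 17.5 kcal/mol and the benzyl member one of 18.8 kcal/mol: the two lie 1.3 kcal/mol apart, and the tert-butoxy member has the lower barrier.

The change from electronic energy to free energy moves the tert-butoxy member's barrier by +12.6 kcal/mol and the benzyl member's by +13.4 kcal/mol; with its sign, as the benzyl member's barrier less the tert-butoxy member's, the gap reads +0.5 kcal/mol and then +1.3 kcal/mol: a move of 0.8 kcal/mol.

Taking the counted pairs of the class together, 136 pairs of 153 reactions, the sizes of the moves have these medians: 12.6 kcal/mol for a barrier, 0.5 kcal/mol for a gap; for eight of ten gaps the move is 1.1 kcal/mol or less; of the 99 pairs whose gap is called in electronic energy, the order in free energy is the same in 86, the reverse in 1 and too close to call in 12; this pair is one of those counted.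

With a further pair of the class in view, the gap in electronic energy carries over to free energy as it is, within 1.1 kcal/mol in eight cases of ten; a single barrier is another matter: its median move, 12.6 kcal/mol, is at least twice the gap's, 0.5 kcal/mol; none of these numbers says how accurate the harmonic treatment is.

The gap of this pair moves by 0.8 kcal/mol, which lies within the 1.1 kcal/mol that covers eight cases of ten; the order of the two is too close to call in electronic energy and called in free energy, with the tert-butoxy member the lower.

How often such an estimate holds was counted on some computed cases of the class; for further cases it may hold less often.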